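For the step `C=CC[N+:5](=[CH2:4])[O-:9].N#C[C:1]#[C:3]C#N>>C=CC[N:5]1[CH2:4][C:1](C#N)=[C:3](C#N)[O:9]1`, which bonds change between the labelled atoms, how high is the barrier, and what is to be allowed for on a next step of the same class? In `C=CC[N+:5](=[CH2:4])[O-:9]` the nitrogen N5 carries an allyl group, the methylene end C4 through a double bond, and the oxygen O9 through a single bond. N5 bears the formal positive charge and O9 the formal negative charge. In `N#C[C:1]#[C:3]C#N` the carbons C1 and C3 share a triple bond, and each of them carries one cyano group. As drawn, from left to right, this step is a 1,3-dipolar cycloaddition of a nitrone to an alkyne.

Two bonds form, and each joins an end of one molecule to an end of the other. C4-C1 is one new bond, between the methylene carbon and an alkyne carbon. O9-C3 is the other new bond, between the oxygen and the second alkyne carbon. Both ends of the alkyne carry the same group, so swapping the labels C1 and C3 gives the same product. C4-N5 drops to a single bond, and C1-C3 drops to a double bond. At the saddle point the reacting atoms form a ring of five atoms. The carbon-carbon double bond of the allyl group carries no label and stands unchanged in the product. That product, `C=CCN1CC(C#N)=C(C#N)O1`, is a neutral five-membered ring of one nitrogen, one oxygen and three carbons, with the allyl group on the ring nitrogen and one cyano group on each carbon of the ring double bond.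

Barriers from the complex of the two partners, in electronic energy, in the gas phase, on geometries optimised at B3LYP-D3(BJ)/def2-SVP. The two molecules first bind to a complex that lies 8.2 kcal/mol below them at B3LYP-D3(BJ)/def2-SVP; from the separated molecules the saddle point stands at 0.7 kcal/mol: the barriers here count from the complex, where the climb starts. The depth of the complex is no sharp number here: in a double-zeta basis close partners borrow each other's basis functions, and that lowers both the complex and the transition state by a few kcal/mol against the separated molecules. The barrier of this step: 8.9 kcal/mol at B3LYP-D3(BJ)/def2-SVP; 9.9 kcal/mol at ωB97M-V/def2-TZVP; the move, +1.0 kcal/mol. That move has a median of +2.4 kcal/mol in its class (230 steps computed alike) and runs from +0.8 kcal/mol to +3.4 kcal/mol in eight of ten: this step lies inside that span. Add the class's median to a barrier at B3LYP-D3(BJ)/def2-SVP: in eight of ten or more of these steps the sum lay within 1.6 kcal/mol of the barrier at ωB97M-V/def2-TZVP; on a next step of the class allow for as much. For this step the sum is 11.3 kcal/mol and the barrier at ωB97M-V/def2-TZVP 9.9 kcal/mol: 1.4 kcal/mol apart, within the allowance; with nothing added the two barriers lie 1.0 kcal/mol apart; this step is itself among the 230 steps counted.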